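Exam question: how high is the barrier of the step `C[Si](C)(C)c1cc2[c:6]([C:10](=[O:5])[O-:1])[n:8][o:7][c:4]2cc1F>>C[Si](C)(C)c1cc([C:6]#[N:8])[c:4]([O-:7])cc1F.[C:10](=[O:5])=[O:1]`, and how does the quoted number vary with the kind of energy, the level of theory and the medium?

Answer: two bonds have to break, C10-C6 and N8-O7, and none forms as drawn. C10 parts from C6 and takes O1 and O5 with it as carbon dioxide, and O1-C10 rises to a double bond. N8 parts from O7, so the ring holding these two atoms opens, and C6-N8 rises to the triple bond of a cyano group. The negative formal charge stands on O1 on the left of the arrow and on O7 on the right. The trimethylsilyl group and the fluorine stay in their places on the benzene ring.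

As drawn, from left to right, this step is a Kemp decarboxylation, in which a 1,2-benzisoxazole-3-carboxylate loses carbon dioxide as the N-O bond breaks, drawn as one step.

Two things are open. How high is the saddle point above the reactant? And how far does that figure move with each choice made in quoting it?

Unless something else is named, an energy here is an electronic energy at ωB97M-V/def2-TZVP on geometries from B3LYP-D3(BJ)/ma-def2-SVP (with p functions on hydrogen) in a conductor-like polarizable continuum model of acetonitrile and a barrier is counted from the minimum at the reactant end of the path; the geometries were optimised in that medium too. The calculation gives a 26.2 kcal/mol barrier in electronic energy above the minimum at the reactant end of the path at ωB97M-V/def2-TZVP//B3LYP-D3(BJ)/ma-def2-SVP (with p functions on hydrogen) in a conductor-like polarizable continuum model of acetonitrile.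

The kinds of energy come first. Next in line is a 23.3 kcal/mol barrier in electronic energy with zero-point energy above the minimum at the reactant end of the path at ωB97M-V/def2-TZVP//B3LYP-D3(BJ)/ma-def2-SVP (with p functions on hydrogen) in a conductor-like polarizable continuum model of acetonitrile. The enthalpy of activation is the enthalpy of the saddle point minus that of the reactant, which brings the vibrational and thermal terms in beside the electronic energy. For this quantity the step shows a 23.8 kcal/mol barrier in enthalpy above the minimum at the reactant end of the path at ωB97M-V/def2-TZVP//B3LYP-D3(BJ)/ma-def2-SVP (with p functions on hydrogen) in a conductor-like polarizable continuum model of acetonitrile. Turning to free energy, the saddle point stands at a 22.6 kcal/mol barrier in free energy (harmonic, 1 atm) above the minimum at the reactant end of the path at ωB97M-V/def2-TZVP//B3LYP-D3(BJ)/ma-def2-SVP (with p functions on hydrogen) in a conductor-like polarizable continuum model of acetonitrile. The treatment of the low modes is the next choice, and it brings a 22.8 kcal/mol barrier in free energy (low modes after Grimme, 1 atm) above the minimum at the reactant end of the path at ωB97M-V/def2-TZVP//B3LYP-D3(BJ)/ma-def2-SVP (with p functions on hydrogen) in a conductor-like polarizable continuum model of acetonitrile. The standard state is the remaining choice, with a 22.6 kcal/mol barrier in free energy (harmonic, 1 M) above the minimum at the reactant end of the path at ωB97M-V/def2-TZVP//B3LYP-D3(BJ)/ma-def2-SVP (with p functions on hydrogen) in a conductor-like polarizable continuum model of acetonitrile and a 22.8 kcal/mol barrier in free energy (low modes after Grimme, 1 M) above the minimum at the reactant end of the path at ωB97M-V/def2-TZVP//B3LYP-D3(BJ)/ma-def2-SVP (with p functions on hydrogen) in a conductor-like polarizable continuum model of acetonitrile.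

What does the level of theory do to the figure? One set of structures, the saddle point and the minima on both sides as optimised at B3LYP-D3(BJ)/ma-def2-SVP (with p functions on hydrogen), gives a barrier in electronic energy above the minimum at the reactant end of the path in a conductor-like polarizable continuum model of acetonitrile of 18.7 kcal/mol at B3LYP-D3(BJ)/ma-def2-SVP (with p functions on hydrogen), 15.7 kcal/mol at B3LYP-D3(BJ)/def2-TZVP, 22.7 kcal/mol at PBE0-D3(BJ)/def2-TZVP, 24.9 kcal/mol at ωB97X-D/def2-TZVP and 26.2 kcal/mol at ωB97M-V/def2-TZVP.

What does the medium do to it? Going from the gas phase to a conductor-like polarizable continuum model of dichloromethane at B3LYP-D3(BJ)/ma-def2-SVP (with p functions on hydrogen), both on the geometries optimised in a conductor-like polarizable continuum model of acetonitrile, in electronic energy, raises the barrier, counted from the minimum at the reactant end of the path, by 11.4 kcal/mol. Counted the same way, going from the gas phase to a conductor-like polarizable continuum model of acetonitrile at B3LYP-D3(BJ)/ma-def2-SVP (with p functions on hydrogen), both on the geometries optimised in a conductor-like polarizable continuum model of acetonitrile, in electronic energy, raises the barrier, counted from the minimum at the reactant end of the path, by 12.7 kcal/mol. The third comparison runs alike: going from the gas phase to a conductor-like polarizable continuum model of water at B3LYP-D3(BJ)/ma-def2-SVP (with p functions on hydrogen), both on the geometries optimised in a conductor-like polarizable continuum model of acetonitrile, in electronic energy, raises the barrier, counted from the minimum at the reactant end of the path, by 12.9 kcal/mol.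

Where does the step lead? It leads to the anion `C[Si](C)(C)c1cc(C#N)c([O-])cc1F` and to carbon dioxide, `O=C=O`. The path shows a reaction energy of -26.2 kcal/mol in electronic energy between the minima at the two ends of the path at B3LYP-D3(BJ)/ma-def2-SVP (with p functions on hydrogen) in a conductor-like polarizable continuum model of acetonitrile. It also shows a reaction energy of -28.0 kcal/mol in electronic energy between the minima at the two ends of the path at ωB97M-V/def2-TZVP//B3LYP-D3(BJ)/ma-def2-SVP (with p functions on hydrogen) in a conductor-like polarizable continuum model of acetonitrile.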